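How far along its path from `C/[N:2]=[C:8](\c1ccc([N+](=O)[O-])cc1)[N:9]=[N+:6]=[N-:4]>>C[n:2]1[c:8](-c2ccc([N+](=O)[O-])cc2)[n:9][n:6][n:4]1` does the saddle point of this step lie, and where does that place the step among its like?

One bond has to be made, N2-N4, and no bond has to be broken outright. As drawn, from left to right, this step is an azide-tetrazole ring closure.

The reactant is `C/[N:2]=[C:8](\c1ccc([N+](=O)[O-])cc1)[N:9]=[N+:6]=[N-:4]`. One molecule goes in and one comes out, and no atom enters or leaves, so reactant and product are isomers. Read along the labels, the reactant holds an open chain of five atoms: N2, C8, N9, N6 and N4. N2 bears a methyl group and is joined to C8 by a double bond. C8 bears a para-nitrophenyl group as well as the azide group, which is attached through N9. The azide group is a run of three nitrogens, N9, N6 and N4, drawn with a formal plus charge on N6 and a formal minus charge on N4. N4 is the terminal nitrogen and carries no substituent. The two ends of the chain, N2 and N4, are therefore the atoms that the new bond joins.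

The product is `C[n:2]1[c:8](-c2ccc([N+](=O)[O-])cc2)[n:9][n:6][n:4]1`. Its plain form, `Cn1nnnc1-c1ccc([N+](=O)[O-])cc1`, holds a five-membered ring of four nitrogens and one carbon. In that ring N2 still bears the methyl group, and C8 still bears the para-nitrophenyl group, so the two substituted ring atoms are neighbours. N4 is now bonded to both N2 and N6.

The bonds of the step can be taken one at a time. N2-N4 is the new bond, and it closes the ring. C8-N9 is a single bond in the reactant as drawn, and it gains double-bond character. N2-C8 is a double bond in the reactant as drawn, and its bond order goes down. N6-N4 is also drawn double in the reactant, and its bond order goes down too. N9-N6, likewise drawn double in the reactant, drops to a single bond in the Kekulé form of the product. The bonds of the methyl group and of the para-nitrophenyl group stay out of the list of changes.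

Energies are electronic, at B3LYP-D3(BJ)/def2-SVP in the gas phase, counted from the minimum at the reactant end of the path; how far a bond has come means the share made of its change in Wiberg bond order between the path's two ends. 13.2 kcal/mol is the barrier, -17.6 kcal/mol the reaction energy. The saddle point has N2-N4 at 2.19 Å (bond order 0.32). At the saddle point the forming bond has come 23% of its way; its class, 382 steps computed alike, has a median of 36%, with eight of ten from 23% to 39%: this step lies at the lower edge of that span, within a point of its end. Up to a reaction energy of +0.9 kcal/mol, their median, these steps make up the half with the lower reaction energies, with saddle points at a median of 25%; the other half at 38%: in this class the bonds have come less far at the saddle points of the steps with the lower reaction energies; this step is of the half with the lower reaction energies. Its class beside two others computed alike, in the order of their median reaction energies; each gives that median and the median of how far the bonds have come at the saddle points: 158 steps of the kind a 1,3-dipolar cycloaddition of an azimine to an alkyne: -51.5 kcal/mol, 30%; 43 steps of the kind a retro-Diels-Alder loss of an alkene from a bicyclooctadiene to an arene: -10.3 kcal/mol, 50%; this step's own class, 382 steps: +0.9 kcal/mol, 36%. A next step of this step's class has 13 points to allow for around the class's median: eight of ten or more of its steps keep within that; less far the lower that next step's reaction energy. At the more reliable ωB97M-V/def2-TZVP the median reaction energy for this step's class would be about -5 kcal/mol in place of +0.9 kcal/mol, so over half of the steps counted for it are downhill, not uphill.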